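`C[C:1](O[NH:7][C:2]#N)=[O:9]`

On the carbonyl carbon C1 sit a methyl group, the doubly bonded oxygen O9 and a singly bonded oxygen. That singly bonded oxygen leads on to N7, which carries one hydrogen and a cyano group attached through its carbon C2. The reactant is thus an open chain with an acetyl group on the oxygen end of an oxygen-nitrogen link and a cyano group on the nitrogen end, and it holds no ring. The step as drawn is `C[C:1](O[NH:7][C:2]#N)=[O:9]>>C[C@:1]1([O:9][C:2]#N)O[NH:7]1`. Steps of two public data sets, computed anew, with the same pattern of forming, breaking and order-changing bonds between the same elements make up its class. Four bonds change, and all four lie among C1, O9, C2 and N7. N7-C1 forms, joining the nitrogen to the carbonyl carbon. C2-O9 forms, joining the cyano carbon to the carbonyl oxygen. N7-C2 breaks, and the nitrogen gives up its cyano group. C1-O9 drops to a single bond. The methyl group on C1, the hydrogen on N7, the carbon-nitrogen triple bond of the cyano group and the two bonds of the singly bonded oxygen are drawn alike on both sides. At the saddle point the reacting atoms form a ring of four atoms: C1, O9, C2 and N7. The product contains a new three-membered ring made of C1, N7 and the singly bonded oxygen. C1 now has four different neighbours, and the product is drawn with a defined configuration there: the methyl group, the two ring atoms and O9, which carries the cyano group.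
Both barriers are electronic energies in the gas phase, counted from the minimum at the reactant end of the path, on geometries from B3LYP-D3(BJ)/def2-SVP. Between B3LYP/def2-SVP and B3LYP-D3(BJ)/def2-SVP this step's barrier moves by -0.6 kcal/mol: from 82.4 kcal/mol to 81.8 kcal/mol. That move has a median of -0.3 kcal/mol in its class (96 steps computed alike) and runs from -1.0 kcal/mol to +0.2 kcal/mol in eight of ten: this step lies inside that span. A small median move, -0.3 kcal/mol: what counts on a next step of this class computed alike is the allowance, 0.7 kcal/mol around the barrier at B3LYP/def2-SVP with the median added: it held in eight of ten or more of these steps. On this step itself 82.4 kcal/mol with the median added gives 82.1 kcal/mol, 0.3 kcal/mol from the 81.8 kcal/mol at B3LYP-D3(BJ)/def2-SVP: within that allowance; taken as it is, the barrier at B3LYP/def2-SVP misses that at B3LYP-D3(BJ)/def2-SVP by 0.6 kcal/mol; this step is one of the 96 steps counted.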